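The bonds that have to be broken in `N#C[C:10]1=[C:4](c2ccccc2)[O:5][C:6](=[O:8])[C:2]1=[O:1]>>N#C[C:10]([C:4](c1ccccc1)=[O:5])=[C:2]=[O:1].[C-:6]#[O+:8]` are O5-C6 and C6-C2, and no new bond has to be made between atoms that are unbonded in the reactant. The step drawn here, read from left to right, is a loss of carbon monoxide from a furan-2,3-dione to an alpha-oxoketene.

The reactant `N#C[C:10]1=[C:4](c2ccccc2)[O:5][C:6](=[O:8])[C:2]1=[O:1]` is a five-membered ring of C2, C4, O5, C6 and C10. C10 carries the cyano group and C4 the phenyl group, while C2 and C6 are carbonyl carbons, with O1 on C2 and O8 on C6. O5 links C4 to C6, C2 links C6 to C10, and the double bond of the ring joins C10 and C4. Cutting O5-C6 and C6-C2 takes C6 and its oxygen O8 out of the ring, so the remaining chain runs O5, C4, C10, C2, O1. In the product `N#C[C:10](=[C:2]=[O:1])[C:4](=[O:5])c1ccccc1`, C10 still carries the cyano group and C4 the phenyl group, O5 is a ketone oxygen on C4, and C2 is bonded doubly to both C10 and O1. The other product, `[C-:6]#[O+:8]`, holds C6 and O8.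

Throughout, bond orders are Wiberg bond orders in the IAO basis. Read from the drawn structures, O5-C4 rises to a double bond, C2-C10 rises to a double bond, C6-O8 rises to a triple bond and C10-C4 drops to a single bond.

Two breaking bonds raise the matter of sequence. Do O5-C6 and C6-C2 change together or one after the other? Along the path O5-C6 changes before C6-C2. O5-C6 reaches half of its change at 25% of the stretch of the path in which the bonds change, and C6-C2 reaches half of its change at 44% of that stretch.

As a convention for what comes next, unless something else is named, an energy here is an electronic energy at B3LYP-D3(BJ)/def2-SVP in the gas phase and a barrier is counted from the minimum at the reactant end of the path. The atoms to watch along the path are O5, C6 and C2. 24% into the stretch of the path in which the bonds change, the electronic energy at B3LYP-D3(BJ)/def2-SVP in the gas phase stands at 22.8 kcal/mol above the minimum at the reactant end of the path; O5-C6 is 1.83 Å long (bond order 0.49), C6-C2 is 1.74 Å long (0.72).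

Where does the transition state lie? The transition state comes at 58% of the stretch of the path in which the bonds change. How high does it stand? The calculation gives a 32.8 kcal/mol barrier at B3LYP-D3(BJ)/def2-SVP in the gas phase, in electronic energy, above the minimum at the reactant end of the path. Beside it stands a 29.5 kcal/mol barrier at ωB97M-V/def2-TZVP//B3LYP-D3(BJ)/def2-SVP in the gas phase, in electronic energy, above the minimum at the reactant end of the path. How far have O5-C6 and C6-C2 changed at the transition state, counted as a pair? The two breaking bonds have made 76% of their change in bond order at the transition state, on average: by that measure (under 40% early, over 60% late) it is late; where it lies on the way, in per cent of the stretch, is another measure. The path has a single stage.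

Further along the path, C6 is again the atom to look at, with its bonds to O5 and C2. 74% into the stretch of the path in which the bonds change, the electronic energy at B3LYP-D3(BJ)/def2-SVP in the gas phase stands at 32.1 kcal/mol above the minimum at the reactant end of the path; O5-C6 is 2.32 Å long (bond order 0.11), C6-C2 is 2.41 Å long (0.14). From the point at 74% of that stretch the energy has 8.1 kcal/mol yet to fall to the minimum at the product end of the path. The calculation finds a reaction energy of 24.0 kcal/mol at B3LYP-D3(BJ)/def2-SVP in the gas phase, in electronic energy, between the minima at the two ends of the path. B3LYP-D3(BJ)/def2-SVP puts this step's reaction energy too high: on the same geometries ωB97M-V/def2-TZVP gives +15.3 kcal/mol.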